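A: Look at the bonds to make and break in `C[Si](C)(C)C[N+:3]([C-:1](C)[CH:9]=[CH2:7])=[CH2:2]>>C[Si](C)(C)C[N:3]1[C:1](C)=[CH:9][CH2:7][CH2:2]1`. C2-C7 forms, and the drawing shows no bond that breaks. Around it the electrons shift: N3-C2 drops to a single bond, C9-C7 drops to a single bond, and C1-C9 rises to a double bond.

B: What sits on the reacting atoms?

A: C1 carries a methyl group and the formal negative charge. N3 carries the formal positive charge and a trimethylsilylmethyl group. C2 and C7 are unsubstituted methylene ends of the chain C2, N3, C1, C9, C7. The product is a five-membered ring with one nitrogen in it.

A: The step drawn here, read from left to right, is a 1,5-electrocyclisation of a C-vinyl azomethine ylide.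

B: Then the open questions are about the saddle point. How far apart are C2 and C7 there, and how much of the new bond exists?

A: The optimised structure has a C2-C7 distance of 2.45 Å at the transition state, to be set beside a C2-C7 distance of 1.54 Å at the product end of the path. For the bonding, by bond order is meant the Wiberg bond order in the IAO basis, by charge the IAO charge, at B3LYP-D3(BJ)/def2-SVP. The saddle point has C2-C7 with a bond order of 0.43 at the transition state, and C2-C7 has made 30% of its change in bond order.

B: And the three bonds that shift around the chain?

A: Computed at that same point, the chain shows N3-C2 with a bond order of 1.30, C1-C9 with a bond order of 1.47 and C9-C7 with a bond order of 1.45.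

B: Where does that place the transition state between reactant and product, and does anything stop on the way?

A: This is an early transition state, and the path has a single stage.

B: Do the two closing carbons change in charge on the way to that point?

A: The calculation places -0.35 e on C2 at the reactant end of the path, beside -0.27 e on C2 at the transition state. At the other end of the chain it places -0.37 e on C7 at the reactant end of the path, beside -0.36 e on C7 at the transition state.

B: How high is the climb, and where does the step end?

A: For the energies, unless the sentence names something else, read every energy as electronic energy at ωB97M-V/def2-TZVP on geometries from B3LYP-D3(BJ)/def2-SVP in the gas phase and every barrier as measured from the reactant at its lowest located minimum. The closure of the ring faces a barrier of 11.3 kcal/mol above the reactant at its lowest located minimum, in electronic energy at ωB97M-V/def2-TZVP//B3LYP-D3(BJ)/def2-SVP in the gas phase. The step ends with a reaction energy of -43.5 kcal/mol between the reactant and the product, each at its lowest located minimum, in electronic energy at ωB97M-V/def2-TZVP//B3LYP-D3(BJ)/def2-SVP in the gas phase.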